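`[CH:8]#[N+:5][NH-:2].O=[N+]([O-])/[CH:6]=[CH:4]/C1CC1`

Five atoms make up the ring in which the bonds change at the saddle point: N2, N5 and C8 of `[CH:8]#[N+:5][NH-:2]`, and C4 and C6 of `O=[N+]([O-])/[CH:6]=[CH:4]/C1CC1`. The three-atom molecule is drawn with a formal negative charge on N2 and a formal positive charge on N5. In the alkene, C6 carries the nitro group and C4 carries the cyclopropyl ring.

What has to happen on the way to `O=[N+]([O-])[C@H:6]1[NH:2][N:5]=[CH:8][C@@H:4]1C1CC1`? The two ends of the three-atom chain each meet one alkene carbon. C8-C4 forms, and N2-C6 forms. Inside the chain, the drawn triple bond C8-N5 is a double bond in the product. Between the two alkene carbons, C4-C6 drops to a single bond. The whole step reads `[CH:8]#[N+:5][NH-:2].O=[N+]([O-])/[CH:6]=[CH:4]/C1CC1>>O=[N+]([O-])[C@H:6]1[NH:2][N:5]=[CH:8][C@@H:4]1C1CC1`.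

Where do the structures come from? The saddle point and the minima on both sides of it were optimised at B3LYP-D3(BJ)/def2-SVP in the gas phase. Every other level named below is a single point on those same structures.

How are the energies to be read? The convention comes in one sentence: unless something else is named, an energy here is an electronic energy at B3LYP-D3(BJ)/def2-SVP in the gas phase, and a barrier is counted from the separated molecules.

How high is the barrier at the level of the geometries? For this approach of the two molecules the result is a 1.6 kcal/mol barrier in electronic energy above the separated molecules at B3LYP-D3(BJ)/def2-SVP in the gas phase.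

What do the three other levels give on the same structures? Next stands a 7.6 kcal/mol barrier in electronic energy above the separated molecules at B3LYP/6-31G(d)//B3LYP-D3(BJ)/def2-SVP in the gas phase. With the dispersion term kept alongside that basis set, the calculation finds a 0.6 kcal/mol barrier in electronic energy above the separated molecules at B3LYP-D3(BJ)/6-31G(d)//B3LYP-D3(BJ)/def2-SVP in the gas phase. The fourth value is a 3.9 kcal/mol barrier in electronic energy above the separated molecules at ωB97X-D/def2-SVP//B3LYP-D3(BJ)/def2-SVP in the gas phase.

What does closing the ring return? At the level of the geometries the answer is a -63.7 kcal/mol reaction energy in electronic energy between the separate, relaxed molecules of the two sides at B3LYP-D3(BJ)/def2-SVP in the gas phase. The second level has a -57.7 kcal/mol reaction energy in electronic energy between the separate, relaxed molecules of the two sides at B3LYP/6-31G(d)//B3LYP-D3(BJ)/def2-SVP in the gas phase. The third has a -64.2 kcal/mol reaction energy in electronic energy between the separate, relaxed molecules of the two sides at B3LYP-D3(BJ)/6-31G(d)//B3LYP-D3(BJ)/def2-SVP in the gas phase. The fourth has a -73.3 kcal/mol reaction energy in electronic energy between the separate, relaxed molecules of the two sides at ωB97X-D/def2-SVP//B3LYP-D3(BJ)/def2-SVP in the gas phase.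

How far does each barrier stand from the one at the geometries' own level? Taking the levels in the same order, going from B3LYP-D3(BJ)/def2-SVP to B3LYP/6-31G(d)//B3LYP-D3(BJ)/def2-SVP, in electronic energy in the gas phase, raises the barrier, counted from the separated molecules, by 6.0 kcal/mol. Going from B3LYP-D3(BJ)/def2-SVP to B3LYP-D3(BJ)/6-31G(d)//B3LYP-D3(BJ)/def2-SVP, in electronic energy in the gas phase, moves the barrier, counted from the separated molecules, by 1.0 kcal/mol, which counts as about the same. Going from B3LYP-D3(BJ)/def2-SVP to ωB97X-D/def2-SVP//B3LYP-D3(BJ)/def2-SVP, in electronic energy in the gas phase, raises the barrier, counted from the separated molecules, by 2.3 kcal/mol. Outside that comparison, ωB97M-V/def2-TZVP, which benchmarks usually find more accurate, gives this step a reaction energy of -69.7 kcal/mol on the same geometries. ωB97M-V/def2-TZVP also gives this step a barrier of 5.0 kcal/mol, though there it is not clearly the better level.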